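`[RhH2+:5]<-1(<-[P:1](C)(C)C)(<-[CH2:7]=[CH:2]1[C@H](c1ccc(O)cc1)[O:3]C/C=C/c1ccc(O)cc1)(<-[OH:4]C)<-[P:8](C)(C)C`

The ether arm on O3 stays the same on both sides of the step, with its propenyl chain and its hydroxyphenyl ring. The carbon that carries O3 keeps its own hydroxyphenyl ring. The other hydride on Rh5 stays as well. Here is the step: `[RhH2+:5]<-1(<-[P:1](C)(C)C)(<-[CH2:7]=[CH:2]1[C@H](c1ccc(O)cc1)[O:3]C/C=C/c1ccc(O)cc1)(<-[OH:4]C)<-[P:8](C)(C)C>>[RhH+:5](<-[P:1](C)(C)C)(<-[P:8](C)(C)C)([C@@H:2]([C@@H]([O:3]C/C=C/c1ccc(O)cc1)c1ccc(O)cc1)[CH3:7])<-[OH:4]C`. What happens here is an insertion of an alkene into one rhodium-hydrogen bond of a cationic dihydride. I read what sits on the metal. In the starting complex Rh5 holds two trimethylphosphine ligands and methanol. The alkene sits side-on through C2 and C7, and H5 sits on Rh5. At the start the alkene is already lined up with the bond from Rh5 to H5. The complex bears one positive charge in all, with no counterion. Behind both energies and geometries stands OrbMol v2 (a neural network potential). In the end drawing C2 carries the metal and C7 is a methyl carbon.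

A blind forecast came ahead of the calculation; it saw the drawing, the type of step and a note on the start, and no number. The forecaster reasoned that H5 would pass to the terminal carbon C7 and leave the metal on the inner carbon C2, a good direction for electronics, though it put a crowded branched alkyl beside both phosphines. It judged that an electron-poor metal needed little reorganisation and that hydrogen, with its spherical orbital, could bond in several directions at once, and it looked for a low barrier. It thought the firmly held alkene, the oxygen on the carbon beside C2 and the pressure of the benzylic ether carbon would keep that barrier from being negligible. The product had lost the alkene's donation, but it reckoned that a new hydrogen on C7 could lean back on the metal, or that O3 or the aryl ring could lend support, which made the net change mildly downhill. It placed the saddle point early to central, with H5 strongly held by the metal.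

Now the calculation. C7-H5 forms, and Rh5-H5 and Rh5-C7 pass into an agostic contact. Though it is not drawn, at the end H5 and C7 are still held by Rh5, an agostic contact. How far does H5 leave the metal? Rh5-H5 runs from 1.57 Å through 1.61 Å at the top to 1.88 Å. For Rh5-H5 at the saddle the guess stood at 1.67 Å, 0.06 Å too long. No length is given for C7-H5 at the saddle, where the method is less sure. C7-H5 is 1.17 Å at the finish. Does C7 let go at the top? Rh5-C7 is 2.24 Å at the top, against 2.25 Å at the outset and 2.35 Å at the finish. Rh5-C2 passes from 2.16 Å at the top to 2.07 Å at the finish. What does the old alkene do? C2-C7 is 1.38 Å at the outset, 1.42 Å at the top and 1.50 Å at the finish. And the phosphines? Rh5-P8 moves from 2.38 Å at the outset to 2.33 Å at the top and to 2.22 Å at the finish. At the top Rh5-P1 measures 2.32 Å; it is 2.28 Å at the outset and 2.37 Å at the finish. Now the methanol. H4···O3 goes from 1.7 Å at the outset to 1.7 Å at the top and to 1.6 Å at the finish.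

OrbMol v2 approximates ωB97M-V/def2-TZVPD, and a small network taught at this level on similar steps corrected the electronic energies. Now the energies. Gas-phase electronic energy is meant, counted from the first minimum. I get a 2.2 kcal/mol barrier. The barrier is that of a single starting conformer. The forecast of 8.0 kcal/mol for the barrier turned out 5.8 kcal/mol too high. The end lies 4.7 kcal/mol below the start. On end minus start the forecaster gave -3.0 kcal/mol, which is 1.7 kcal/mol too high. I also count 6.9 kcal/mol for the reverse step. One barrier of the step, forward or back, lies near the method's error. Zero-point energy is missing from the electronic energies, while a hydrogen moves in this step. Forms with the ligands rearranged were not computed.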